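Which bonds change in the step `Cc1c(-c2ccccc2)[c:8]c(c(n1Cc1ccc(cc1)F)=O)N(C[CH:6]=[CH2:9])C(C1CCCCCC1)=O>>c1c(cccc1)-c1[c:8]2[CH2:9][CH:6]CN(C(C3CCCCCC3)=O)c2c(n(c1C)Cc1ccc(F)cc1)=O`, and how high is its barrier?

C8 is the radical carbon of the pyridone ring, and its two ring neighbours carry the phenyl group and the amide nitrogen. That nitrogen also bears a cycloheptyl carbonyl group and an allyl group, whose alkene carbons are C6 and C9. C9 is the terminal methylene. The bond C9-C8 forms, C9-C6 becomes a single bond, and the radical is left on C6. As drawn, the step is a six-membered ring closure by an aryl radical onto an allyl group.

The forecaster reasoned that an aryl radical was highly reactive, with its unpaired electron in an in-plane orbital of strong s character. The new carbon-carbon bond should be much stronger than the pi bond lost. The forecaster concluded that the transition state should be early, with the forming C9-C8 bond long. A short tether should add to the barrier, because the chain would have to bend for C9 to reach the radical orbital. The forecaster expected the freezing of the allyl rotors to cost a little additional free energy.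

The alkene bond comes out with C9-C6 of length 1.32 Å at the reactant end. The forming bond and the alkene bond then appear as C9-C8 measuring 2.33 Å in the transition state and C9-C6 measuring 1.35 Å at the saddle. The forecast of 2.32 Å for C9-C8 was 0.01 Å too short.

How high is the barrier? Counting starts at the starting minimum, in gas-phase free energy (298 K, 1 atm, low modes after Grimme). Geometries and energies were taken from the neural network potential OrbMol v2. The calculation arrives at a barrier that comes to 4.5 kcal/mol. The blind forecast of 8.0 kcal/mol for the barrier lay 3.5 kcal/mol too high. One starting conformer lies behind the barrier.

The new ring carries C9-C8 of length 1.51 Å at the path's product end and C9-C6 measuring 1.49 Å at the path's product end. The step comes with a -36.0 kcal/mol reaction energy between the minima at either end. The potential approximates ωB97M-V with def2-TZVPD.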